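The forecaster thought of one thing on seeing `C/[N+:6]([CH2-:2])=[CH:5]\c1ccc(F)cc1.FC(F)[C:4]#[CH:3]>>C[N:6]1[CH2:2][C:4](C(F)F)=[CH:3][C@H:5]1c1ccc(F)cc1`: the ylide on the left should be highly reactive.

As drawn, from left to right, this step is a 1,3-dipolar cycloaddition of an azomethine ylide to an alkyne.

Partner A is `[CH2-:2]/[N+:6](C)=[CH:5]/c1ccc(F)cc1`, which bears C2, C5 and N6, and partner B is `[CH:3]#[C:4]C(F)F`, which bears C3 and C4.

Start with what the drawing shows. N6 carries a methyl group and a formal plus charge. C2 is a bare methylene end with a formal minus charge, and C5 carries the para-fluorophenyl ring. On the alkyne, C3 is the terminal carbon and C4 bears the difluoromethyl group. Two bonds form, C5-C3 and C2-C4, and a five-membered ring closes through N6, C2, C4, C3 and C5. C5-N6 drops to a single bond. The two alkyne carbons stay joined by a double bond in the product, which carries no formal charges. C5 ends up as a stereocentre with its aryl ring and one hydrogen.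

The forecaster reasoned that this reactivity would set the height of the barrier. It judged that the difluoromethyl group would activate the alkyne less than a carbonyl group would. The forecaster expected a strongly exothermic step from the two new carbon-carbon sigma bonds, and it concluded that the transition state would be early. It thought of C2 as the more nucleophilic end and, probably mistakenly, of C4 as the better acceptor, which in a fluoroalkyl alkyne is usually the far carbon, here C3. It expected both forming bonds to be long at the transition state, with C2-C4 shorter than C5-C3.

Now to the calculation, and the energy comes before the geometry. What follows is electronic energy with zero-point energy at ωB97M-V/def2-TZVP on geometries from B3LYP-D3(BJ)/def2-SVP in the gas phase, with each barrier counted from the separated molecules, wherever nothing else is named. The path runs in one stage. The starting figure for a chemist looking at this path is a barrier of 1.6 kcal/mol at ωB97M-V/def2-TZVP//B3LYP-D3(BJ)/def2-SVP in the gas phase, in electronic energy with zero-point energy, above the complex of the two partners. The same saddle point also carries a barrier of -4.8 kcal/mol at ωB97M-V/def2-TZVP//B3LYP-D3(BJ)/def2-SVP in the gas phase, in electronic energy with zero-point energy, above the separated molecules. The blind forecast of 9.5 kcal/mol for the barrier in electronic energy with zero-point energy above the separated molecules at ωB97M-V/def2-TZVP//B3LYP-D3(BJ)/def2-SVP in the gas phase proved 14.3 kcal/mol too high. The separated molecules first bind to a complex that lies 6.4 kcal/mol below them; the saddle point lies above that complex and below the separated molecules: hence the minus sign. At the far end of the step stands the finished ring, with a reaction energy of -90.9 kcal/mol at ωB97M-V/def2-TZVP//B3LYP-D3(BJ)/def2-SVP in the gas phase, in electronic energy with zero-point energy, between the separate, relaxed molecules of the two sides.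

Back to the saddle point and its geometry, beginning at the aryl-bearing carbon. The optimised structure has C5-C3 at 2.53 Å at the transition state. The forecast of 2.45 Å for C5-C3 proved 0.08 Å too short, which counts as a hit. On the methylene side of the ring, the same structure has C2-C4 at 2.53 Å. The forecast of 2.25 Å for C2-C4 proved 0.28 Å too short. In the finished ring the calculation puts C5-C3 at 1.51 Å at the product end of the path and C2-C4 at 1.51 Å.

Lengths are one measure, and bonding is another. By bond order is meant the Wiberg bond order in the IAO basis, by charge the IAO charge, at B3LYP-D3(BJ)/def2-SVP. On that scale the saddle point shows a C5-C3 bond order of 0.17 at the transition state and a C2-C4 bond order of 0.17. The bonds already present in the two molecules stand at a C5-N6 bond order of 1.31, a C2-N6 bond order of 1.36 and a C3-C4 bond order of 2.66. Charge moves from one molecule to the other as well: partner A has given up 0.15 e of charge at the transition state, and partner B has taken up 0.15 e of charge at the transition state.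

How far have the new bonds come? C5-C3 has made 15% of its change in bond order at the transition state, and C2-C4 has made 15% of its change in bond order. At the transition state, C5-C3 and C2-C4 are about equally far along. The calculation also gives a synchronicity of 0.99 at the transition state. On average the two forming bonds stand at 15% of their change in bond order at the transition state. The blind forecast that the transition state would be early holds: the transition state is early.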